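A: Here is the step as drawn: `O[C@@H]1[C@@H](CO)O[C@@H](NC(=O)c2scc(c2)[C:5]#[CH:3])[C@@H]([C@H]1O)O.c1c(F)ccc(c1)C[N:7]=[N+:1]=[N-:8]>>[n:8]1[n:1][n:7](Cc2ccc(F)cc2)[cH:3][c:5]1-c1cc(sc1)C(=O)N[C@@H]1O[C@@H]([C@H]([C@H](O)[C@H]1O)O)CO`. The forecaster thought at once of a single transition state forming both new bonds.

B: What do the structures show around the reacting atoms?

A: C3 carries only its hydrogen, and C5 is bonded to the thiophene ring. An amide group on that ring joins it to the sugar. N7 carries the fluorobenzyl group through a methylene carbon, and N8 is the terminal nitrogen of the azide. In the product, C3 and C5 belong to a new five-membered ring with the three nitrogens.

The drawing shows a cycloaddition of an azide to a terminal alkyne that gives the 1,4-triazole.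

B: Where would the cost of the barrier lie?

A: The forecaster reasoned that it would come mainly from bending the azide and the alkyne out of linearity. It also thought that the alkyne's in-plane pi bonding would be lost before the new sigma bonds paid this back.

B: And the substituents?

A: The forecaster judged that the fluorobenzyl group would have little electronic effect, with a saturated carbon between it and the azide. It argued that the thiophene ring would conjugate with the alkyne and that this should lower the barrier slightly compared with a simple alkyl alkyne.

B: Would the amide and the sugar matter?

A: They should take no direct part. The forecaster reasoned that in the gas phase they and the two rings could add dispersion and weak contacts with the azide. Those contacts should lower the electronic energy relative to the isolated molecules. The forecaster concluded that the barrier should stand a little under that of a simple azide and alkyne.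

B: And the forming bonds?

A: The forecaster expected the strongly exothermic step to have an early transition state with long forming bonds. It expected them to differ somewhat. It thought that N7 could approach the unhindered C3 more closely. It argued that conjugation at C5 would resist bending and that C5-N8 should be the longer of the two.

B: What does the calculation say?

A: The origin of structures and energies is a neural network potential, OrbMol v2. The potential aims to copy ωB97M-V/def2-TZVPD. A small network trained on similar steps at the potential's target DFT level corrected both geometries and energies. Energies are gas-phase electronic energy, measured from the separate molecules.

B: How do the two sides compare?

A: The computation yields an energy of reaction of -76.4 kcal/mol between the separated, relaxed molecules of the two sides.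

B: What is the barrier?

A: The step has an activation barrier of 18.5 kcal/mol. The blind forecast of 17.0 kcal/mol for the barrier turned out 1.5 kcal/mol too low. The path started from one starting conformer.

B: Now the bonds at the transition state.

A: The charges and the Wiberg bond orders are from GFN2-xTB. The alkyne carbons share a bond order of 2.53 for C3-C5 at the saddle. The azide chain shows a bond order of 1.46 for N7-N1 and a bond order of 2.11 for N1-N8. The new contacts carry a bond order of 0.27 for C3-N7 and a bond order of 0.24 for C5-N8.

B: What do the new bonds measure in the product?

A: The product has C3-N7 at 1.35 Å at the product end and C5-N8 at 1.36 Å at the product end of the path.

B: What length does the transition state have for C3-N7?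

A: The computed structure has C3-N7 of length 2.10 Å in the transition state. The forecast of 2.15 Å for C3-N7 ended up 0.05 Å too long.

B: And C5-N8?

A: The same structure has a C5-N8 distance of 2.22 Å in the transition structure. The forecast of 2.27 Å for C5-N8 lay 0.05 Å too long.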